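`C=CC[N:1]=[N+:9]=[N-:8].CC[C:5](C)=[CH2:3]`

Before any number is trusted, it helps to see what the number is a number of. Five atoms carry the change: N1, N9 and N8 of the azide `C=CCN=[N+]=[N-]`, and C3 and C5 of the alkene `C=C(C)CC`. At the saddle point these reacting atoms form a ring of five. The labelled reaction is `C=CC[N:1]=[N+:9]=[N-:8].CC[C:5](C)=[CH2:3]>>C=CC[N:1]1[N:9]=[N:8][CH2:3][C@:5]1(C)CC`.

What can be read from the drawing alone? N1 bears the allyl group and is one end of the three-nitrogen chain; N8 is the other end and is drawn with the negative charge, while N9 in the middle is drawn with the positive one. C3 is the methylene end of the alkene; C5 bears a methyl and an ethyl group. N1-C5 forms and N8-C3 forms. C5-C3 drops to a single bond, and so does N1-N9. In the product `C=CC[N:1]1[N:9]=[N:8][CH2:3][C@:5]1(C)CC` no formal charges are left, and C5 has become a stereocentre with four different neighbours.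

What must be settled before an energy means anything? The convention has to be fixed, and here barriers are counted from the separated molecules; unless something else is named they are given in electronic energy, in the gas phase, at B3LYP-D3(BJ)/def2-SVP. The saddle point and the minima on both sides were optimised at that level only; each further level is a single point on those structures.

How much does the barrier of this step depend on the level that is named beside it? Which way does each change of level go, and by how much?

Take the levels one by one, beginning with the other level in the same basis set. For this saddle point, in electronic energy in the gas phase, the change from B3LYP-D3(BJ)/def2-SVP to PBE0-D3(BJ)/def2-SVP//B3LYP-D3(BJ)/def2-SVP moves the barrier, counted from the separated molecules, by 0.1 kcal/mol, which counts as about the same.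

What does the next level do? In the calculation, in electronic energy in the gas phase, the change from B3LYP-D3(BJ)/def2-SVP to M06-2X/6-31G(d)//B3LYP-D3(BJ)/def2-SVP raises the barrier, counted from the separated molecules, by 4.0 kcal/mol.

And the remaining one? Here in electronic energy in the gas phase, the change from B3LYP-D3(BJ)/def2-SVP to ωB97X-D/6-311+G(d,p)//B3LYP-D3(BJ)/def2-SVP raises the barrier, counted from the separated molecules, by 5.7 kcal/mol.

The shifts are differences; what are the heights themselves? The starting value is a barrier in electronic energy above the separated molecules at B3LYP-D3(BJ)/def2-SVP in the gas phase that comes to 13.8 kcal/mol. The single point with the same basis set yields a barrier in electronic energy above the separated molecules at PBE0-D3(BJ)/def2-SVP//B3LYP-D3(BJ)/def2-SVP in the gas phase that comes to 13.9 kcal/mol. Next stands a barrier in electronic energy above the separated molecules at M06-2X/6-31G(d)//B3LYP-D3(BJ)/def2-SVP in the gas phase that comes to 17.8 kcal/mol. The last level returns a barrier in electronic energy above the separated molecules at ωB97X-D/6-311+G(d,p)//B3LYP-D3(BJ)/def2-SVP in the gas phase that comes to 19.6 kcal/mol.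

A sceptic asks the same of the other side of the step: what is the energy of the ring once closed, against the two separate molecules? At the geometry's own level the computed value is a -28.8 kcal/mol reaction energy in electronic energy between the separate, relaxed molecules of the two sides at B3LYP-D3(BJ)/def2-SVP in the gas phase. The second level has a -36.4 kcal/mol reaction energy in electronic energy between the separate, relaxed molecules of the two sides at PBE0-D3(BJ)/def2-SVP//B3LYP-D3(BJ)/def2-SVP in the gas phase. The third has a -36.4 kcal/mol reaction energy in electronic energy between the separate, relaxed molecules of the two sides at M06-2X/6-31G(d)//B3LYP-D3(BJ)/def2-SVP in the gas phase. The fourth has a -32.9 kcal/mol reaction energy in electronic energy between the separate, relaxed molecules of the two sides at ωB97X-D/6-311+G(d,p)//B3LYP-D3(BJ)/def2-SVP in the gas phase.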